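We start with the bonds in `CC[n:2]1[n:6][c:4](-c2ccc(F)cc2)[o:5][c:9]1=O>>CC[N-:2][N+:6]#[C:4]c1ccc(F)cc1.O=[C:9]=[O:5]`: C4-O5 has to break, N2-C9 has to break, and nothing new forms between two atoms that were apart. The step drawn here, read from left to right, is a loss of carbon dioxide from a 1,3,4-oxadiazol-2(3H)-one to a nitrile imine.

Let us walk round the ring as drawn. It has five atoms: N2, N6, C4, O5 and C9. N2 carries the ethyl group, C4 carries the fluorophenyl group, and C9 carries the exocyclic oxygen. Cutting the two bonds splits the ring into two fragments. One fragment keeps N2, N6 and C4 in a chain, with a formal negative charge on N2, a formal positive charge on N6 and a triple bond drawn between N6 and C4. The other fragment keeps O5 on C9 and leaves as carbon dioxide.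

The saddle point between these two sides and the minima on both sides are optimised at B3LYP-D3(BJ)/def2-SVP; every other level we look at is a single point on those geometries. Two questions stand on the board. How high does the saddle point lie above the reactant? And how far does that number differ from one level to another? The level is B3LYP-D3(BJ)/def2-SVP in the gas phase and the energies are given in electronic energy, unless something else is named; a barrier is counted from the reactant at its lowest located minimum.

We take the single points one at a time, each against the geometry's own level. With B3LYP-D3(BJ)/def2-SVP as the reference, M06-2X/def2-TZVP//B3LYP-D3(BJ)/def2-SVP gives a barrier, counted from the reactant at its lowest located minimum, that is 4.2 kcal/mol higher, in electronic energy in the gas phase. For the second single point, with B3LYP-D3(BJ)/def2-SVP as the reference, ωB97M-V/def2-TZVP//B3LYP-D3(BJ)/def2-SVP gives a barrier, counted from the reactant at its lowest located minimum, that is 5.6 kcal/mol higher, in electronic energy in the gas phase. For the third, with B3LYP-D3(BJ)/def2-SVP as the reference, ωB97X-D/6-311+G(d,p)//B3LYP-D3(BJ)/def2-SVP gives a barrier, counted from the reactant at its lowest located minimum, that is 3.2 kcal/mol higher, in electronic energy in the gas phase.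

Now the barriers themselves, in the same order of levels. One set of structures, the saddle point and the minima on both sides as optimised at B3LYP-D3(BJ)/def2-SVP, gives a barrier in electronic energy above the reactant at its lowest located minimum in the gas phase of 54.6 kcal/mol at B3LYP-D3(BJ)/def2-SVP, 58.8 kcal/mol at M06-2X/def2-TZVP, 60.2 kcal/mol at ωB97M-V/def2-TZVP and 57.8 kcal/mol at ωB97X-D/6-311+G(d,p).

Then we turn to the two sides of the drawing as separate molecules: the reactant `CCn1nc(-c2ccc(F)cc2)oc1=O` on one side, `CC[N-][N+]#Cc1ccc(F)cc1` and `O=C=O` on the other. How far apart in energy do these two sides lie? The calculation gives a reaction energy between the separate, relaxed molecules of the two sides, in electronic energy at B3LYP-D3(BJ)/def2-SVP in the gas phase that comes to 49.9 kcal/mol. At the first single point we write down a reaction energy between the separate, relaxed molecules of the two sides, in electronic energy at M06-2X/def2-TZVP//B3LYP-D3(BJ)/def2-SVP in the gas phase that comes to 51.6 kcal/mol. The second single point comes with a reaction energy between the separate, relaxed molecules of the two sides, in electronic energy at ωB97M-V/def2-TZVP//B3LYP-D3(BJ)/def2-SVP in the gas phase that comes to 53.3 kcal/mol. And the third brings a reaction energy between the separate, relaxed molecules of the two sides, in electronic energy at ωB97X-D/6-311+G(d,p)//B3LYP-D3(BJ)/def2-SVP in the gas phase that comes to 49.7 kcal/mol.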